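Look at the two partners on the board, `CC(C)(C=O)[C:2]#[CH:3]` and `C[S:7][OH:9]`. What sits on the reacting atoms? C3 is the end of the triple bond and carries one hydrogen of its own. C2 is the inner carbon of that triple bond, and its neighbour is a quaternary carbon holding two methyl groups and the aldehyde group. In the other molecule, S7 carries a methyl group and O9, and O9 carries H9.

Now write the whole step down: `CC(C)(C=O)[C:2]#[CH:3].C[S:7][OH:9]>>CC(C)(C=O)[C:2](=[CH2:3])[S@@:7](C)=[O:9]`.

The step drawn here, read from left to right, is a syn addition of a sulfenic acid to an alkyne over five centres, giving the vinyl sulfoxide.

What has to change? You can count it off the drawing. C3-H9 forms, C2-S7 forms, and O9-H9 breaks. C3-C2 drops to a double bond, and S7-O9 rises to a double bond. H9 therefore ends up on the terminal carbon, and the sulfur ends up on the inner one, with its oxygen still attached.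

So how high is the barrier of this step? From where do you count it? And what happens to the number when you change the method or the surroundings? Those are the open questions, and you should keep them apart.

Let us fix the convention: the level is ωB97M-V/def2-TZVP//B3LYP-D3(BJ)/def2-SVP in the gas phase and the energies are given in electronic energy, unless something else is named; a barrier is counted from the separated molecules. For this saddle point the calculation gives a barrier of 12.8 kcal/mol at ωB97M-V/def2-TZVP//B3LYP-D3(BJ)/def2-SVP in the gas phase, in electronic energy, above the separated molecules.

Is there another place to start counting? Yes: the two partners can meet in a complex, and that minimum is a starting point of its own. Begin the count there and you meet a barrier of 18.9 kcal/mol at ωB97M-V/def2-TZVP//B3LYP-D3(BJ)/def2-SVP in the gas phase, in electronic energy, above the complex of the two partners.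

How far apart do the two zeros lie at the level of the geometries? Here is the answer for that level: counted from the complex of the two partners the barrier in electronic energy at B3LYP-D3(BJ)/def2-SVP in the gas phase is 9.9 kcal/mol higher than counted from the separated molecules. One caution: in a basis of this size each partner borrows the other's basis functions once the two are close, which lowers the complex and the transition state by a few kcal/mol against the separated molecules (basis-set superposition).

Now keep the structures and change the method. On the geometries optimised at B3LYP-D3(BJ)/def2-SVP, the saddle point's and those of the minima on both sides, the barrier in electronic energy above the separated molecules in the gas phase comes to 6.2 kcal/mol at B3LYP-D3(BJ)/def2-SVP, 6.5 kcal/mol at B3LYP-D3(BJ)/6-31G(d), 15.2 kcal/mol at M06-2X/6-311+G(d,p), 15.5 kcal/mol at ωB97X-D/6-311+G(d,p) and 12.8 kcal/mol at ωB97M-V/def2-TZVP.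

How far does each one move the barrier? With B3LYP-D3(BJ)/def2-SVP as the reference, B3LYP-D3(BJ)/6-31G(d)//B3LYP-D3(BJ)/def2-SVP moves the barrier, counted from the separated molecules, by no more than 0.3 kcal/mol, which counts as about the same, in electronic energy in the gas phase. Next, with B3LYP-D3(BJ)/def2-SVP as the reference, M06-2X/6-311+G(d,p)//B3LYP-D3(BJ)/def2-SVP gives a barrier, counted from the separated molecules, that is 9.0 kcal/mol higher, in electronic energy in the gas phase. And with B3LYP-D3(BJ)/def2-SVP as the reference, ωB97X-D/6-311+G(d,p)//B3LYP-D3(BJ)/def2-SVP gives a barrier, counted from the separated molecules, that is 9.3 kcal/mol higher, in electronic energy in the gas phase.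

Last come the surroundings: what happens once a continuum encloses the molecules? The barrier, counted from the separated molecules, rises by 2.7 kcal/mol on the way from the gas phase into a conductor-like polarizable continuum model of acetonitrile, at B3LYP-D3(BJ)/def2-SVP, in electronic energy, and the barrier, counted from the separated molecules, rises by 2.6 kcal/mol on the way from the gas phase into the SMD (solvation model based on density) continuum model of acetonitrile, at B3LYP-D3(BJ)/def2-SVP, in electronic energy. A second solvent gets the same two treatments. The barrier, counted from the separated molecules, rises by 1.6 kcal/mol on the way from the gas phase into a conductor-like polarizable continuum model of toluene, at B3LYP-D3(BJ)/def2-SVP, in electronic energy, and the barrier, counted from the separated molecules, rises by 1.6 kcal/mol on the way from the gas phase into the SMD (solvation model based on density) continuum model of toluene, at B3LYP-D3(BJ)/def2-SVP, in electronic energy.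

Where does all this lead? It leads to `C=C([S@@](C)=O)C(C)(C)C=O`. The step has a reaction energy of -22.8 kcal/mol at ωB97M-V/def2-TZVP//B3LYP-D3(BJ)/def2-SVP in the gas phase, in electronic energy, between the minima at the two ends of the path. It shows a reaction energy of -15.3 kcal/mol at B3LYP-D3(BJ)/def2-SVP in the gas phase, in electronic energy, between the minima at the two ends of the path.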